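Start with what sits on the alkyne, since that is the only part of this series that changes. Every member uses the same aryl azide, `[N-:2]=[N+:5]=[N:1]c1ccc(F)cc1`, with the fluorophenyl ring on N1, N5 in the middle and N2 at the far end. The partner is always a terminal alkyne, here `[CH:9]#[C:8]Cc1cccnc1`. Its end carbon C9 carries a hydrogen and its inner carbon C8 carries a methylene group. Drawn as a reaction, the 3-pyridyl case is `Fc1ccc([N:1]=[N+:5]=[N-:2])cc1.c1cncc(C[C:8]#[CH:9])c1>>Fc1ccc(-[n:1]2[n:5][n:2][c:8](Cc3cccnc3)[cH:9]2)cc1`. Two bonds form, N1-C9 and N2-C8, and the product holds a ring of five atoms: N1, N5, N2, C8 and C9. The aryl ring stays on N1 and the side chain stays on C8.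

Nothing on the azide differs from member to member, and neither does that methylene on C8. What differs is the group on the methylene, two bonds away from C8. The members fall into a few families as drawn. Three carry an unsaturated ring: 2-pyridyl, `C#CCc1ccccn1`, has the ring nitrogen right next to the ring carbon that bears the methylene, 3-pyridyl has one carbon between them, and 3-furyl, `C#CCc1ccoc1`, has one carbon between that ring carbon and the ring oxygen. The 1,3-dioxolan-2-yl group, `C#CCC1OCCO1`, is a saturated ring of five atoms whose attached carbon bears two oxygens. In the methoxycarbonyloxy member, `C#CCOC(=O)OC`, an oxygen stands directly on the methylene. Two members have a second methylene in the chain: the acetoxymethyl group continues to the acetate oxygen, and the (methoxycarbonyl)methyl group continues to the carbonyl carbon of a methyl ester. The propyl group, `C#CCCCC`, is a plain chain of three carbons.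

A chemist with only these drawings would start from the inductive pull of each group. The forecaster reasoned that such groups could not conjugate with the triple bond. The forecaster reasoned that a pull would lower the empty orbital of the alkyne and strengthen its contact with the azide. The forecaster expected that the methoxycarbonyloxy member would have the lowest barrier because its oxygen on the propargylic carbon should pull hardest. The forecaster expected that the 2-pyridyl member would come next and the 3-pyridyl member behind it. An electron-poor ring one carbon from the alkyne should pull too, and the 2-pyridyl ring should pull somewhat more. The 1,3-dioxolan-2-yl member should come just below the 3-furyl member, and the forecaster judged that the furyl ring would add little pull. The acetoxymethyl member should then precede the (methoxycarbonyl)methyl member, and the forecaster reasoned that an oxygen in that position would pull somewhat more than a carbonyl carbon. The propyl member should have the highest barrier of the eight, and the forecaster argued that a plain chain would only donate.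

Time to go to the calculation, where the level is ωB97M-V/def2-TZVP//B3LYP-D3(BJ)/def2-SVP in the gas phase, the energies are given in electronic energy and a barrier is counted from the separated molecules, unless something else is named. The blind forecast that the barriers would rise in the order the methoxycarbonyloxy member, the 2-pyridyl member, the 3-pyridyl member, the 1,3-dioxolan-2-yl member, the 3-furyl member, the acetoxymethyl member, the (methoxycarbonyl)methyl member and the propyl member does not hold: in rising order of the barrier in electronic energy above the separated molecules at ωB97M-V/def2-TZVP//B3LYP-D3(BJ)/def2-SVP in the gas phase: the methoxycarbonyloxy member, 18.0 kcal/mol, and the acetoxymethyl member, 18.1 kcal/mol, about the same; the (methoxycarbonyl)methyl member, 19.7 kcal/mol, and the 3-furyl member, 19.8 kcal/mol, and the 3-pyridyl member, 20.2 kcal/mol, and the 1,3-dioxolan-2-yl member, 20.4 kcal/mol, and the propyl member, 20.4 kcal/mol, and the 2-pyridyl member, 20.6 kcal/mol, about the same. Across the eight this comes to a range of 2.6 kcal/mol between the lowest and the highest value of the barrier in electronic energy above the separated molecules at ωB97M-V/def2-TZVP//B3LYP-D3(BJ)/def2-SVP in the gas phase in the series.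

Next, the transition states themselves. For how far each bond has come, bond orders are Wiberg bond orders in the IAO basis and charges are IAO charges, at B3LYP-D3(BJ)/def2-SVP. With oxygen straight on the methylene, the optimised structure has lengths of 2.18 Å for N1-C9 and 2.18 Å for N2-C8 at the transition state of the methoxycarbonyloxy member. The two ester chains come with lengths of 2.16 Å for N1-C9 and 2.17 Å for N2-C8 at the transition state of the acetoxymethyl member and lengths of 2.16 Å for N1-C9 and 2.17 Å for N2-C8 at the transition state of the (methoxycarbonyl)methyl member. The pyridine rings bring lengths of 2.19 Å for N1-C9 and 2.16 Å for N2-C8 at the transition state of the 2-pyridyl member and lengths of 2.20 Å for N1-C9 and 2.16 Å for N2-C8 at the transition state of the 3-pyridyl member. The other two rings have lengths of 2.22 Å for N1-C9 and 2.15 Å for N2-C8 at the transition state of the 3-furyl member and lengths of 2.22 Å for N1-C9 and 2.16 Å for N2-C8 at the transition state of the 1,3-dioxolan-2-yl member. The plain chain has lengths of 2.22 Å for N1-C9 and 2.14 Å for N2-C8 at the transition state of the propyl member. N1-C9 and N2-C8 are about equally far along at the transition state of the methoxycarbonyloxy member, and N2-C8 and N1-C9 are about equally far along at the transition state of the propyl member. The transition state is early in all eight members. Does the N1-C9 distance at the transition state go with the barrier?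

Among the eight members, in every pair that differs in both, the lower barrier in electronic energy above the separated molecules at ωB97M-V/def2-TZVP//B3LYP-D3(BJ)/def2-SVP in the gas phase goes with the shorter N1-C9 distance at the transition state; in five further pairs the barrier differs though that distance does not.

Now the reaction energies. Oxygen on the methylene goes with a reaction energy for the methoxycarbonyloxy member of -76.1 kcal/mol in electronic energy between the separate, relaxed molecules of the two sides at ωB97M-V/def2-TZVP//B3LYP-D3(BJ)/def2-SVP in the gas phase. The acetate chain carries a reaction energy for the acetoxymethyl member of -73.4 kcal/mol in electronic energy between the separate, relaxed molecules of the two sides at ωB97M-V/def2-TZVP//B3LYP-D3(BJ)/def2-SVP in the gas phase. The methyl ester chain has a reaction energy for the (methoxycarbonyl)methyl member of -72.6 kcal/mol in electronic energy between the separate, relaxed molecules of the two sides at ωB97M-V/def2-TZVP//B3LYP-D3(BJ)/def2-SVP in the gas phase. With two oxygens in the ring, the calculation puts a reaction energy for the 1,3-dioxolan-2-yl member of -73.4 kcal/mol in electronic energy between the separate, relaxed molecules of the two sides at ωB97M-V/def2-TZVP//B3LYP-D3(BJ)/def2-SVP in the gas phase. The furan ring comes with a reaction energy for the 3-furyl member of -73.6 kcal/mol in electronic energy between the separate, relaxed molecules of the two sides at ωB97M-V/def2-TZVP//B3LYP-D3(BJ)/def2-SVP in the gas phase. One pyridine ring has a reaction energy for the 3-pyridyl member of -73.0 kcal/mol in electronic energy between the separate, relaxed molecules of the two sides at ωB97M-V/def2-TZVP//B3LYP-D3(BJ)/def2-SVP in the gas phase. Its isomer has a reaction energy for the 2-pyridyl member of -72.8 kcal/mol in electronic energy between the separate, relaxed molecules of the two sides at ωB97M-V/def2-TZVP//B3LYP-D3(BJ)/def2-SVP in the gas phase. The plain chain stands at a reaction energy for the propyl member of -71.8 kcal/mol in electronic energy between the separate, relaxed molecules of the two sides at ωB97M-V/def2-TZVP//B3LYP-D3(BJ)/def2-SVP in the gas phase. Does the reaction energy go along with the barrier here?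

Among the eight members, in every pair that differs in both, the lower barrier in electronic energy above the separated molecules at ωB97M-V/def2-TZVP//B3LYP-D3(BJ)/def2-SVP in the gas phase goes with the lower reaction energy between the separate, relaxed molecules of the two sides; in five further pairs the barrier differs though the reaction energy does not.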